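Which groups sit at the reacting atoms of `[CH:2]#[N+:6][NH-:1].C1CC[C:8](=[O:4])C1>>C1CC[C:8]2(C1)[NH:1][N:6]=[CH:2][O:4]2`? In the nitrile imine, C2 carries one hydrogen and a triple bond to N6, which bears a positive formal charge; N1, on the other side of N6, carries one hydrogen and a negative formal charge. In cyclopentanone, C8 is the carbonyl carbon, with a methylene group on either side inside a ring of five carbons, and O4 is double-bonded to C8. As drawn, from left to right, this step is a 1,3-dipolar cycloaddition of a nitrile imine to a carbonyl group.

Which bonds change? Two bonds form, C2-O4 and N1-C8. O4-C8 drops to a single bond, and C2-N6 goes from a triple bond to a double bond.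

What is new in the product? A five-membered ring of C2, O4, C8, N1 and N6 shares C8 with the carbocycle as a spiro centre. C8 now bears both O4 and N1, C2 bears O4, and neither nitrogen carries a formal charge.

On geometries from B3LYP-D3(BJ)/def2-SVP throughout: electronic energies in the gas phase, with barriers from the separated molecules. This step's barrier reads 8.0 kcal/mol at B3LYP-D3(BJ)/def2-SVP and 11.2 kcal/mol at B3LYP-D3(BJ)/def2-TZVP, a move by +3.2 kcal/mol. The 46 steps of its class computed alike show +3.1 kcal/mol in the median for that change, eight of ten between +2.4 kcal/mol and +5.0 kcal/mol: this step lies inside that span. What carries over to a next step computed alike is the barrier at B3LYP-D3(BJ)/def2-SVP plus the class's median, with an allowance of 1.9 kcal/mol, as an estimate of the barrier at B3LYP-D3(BJ)/def2-TZVP: in the class itself that held for eight of ten or more of the steps. Taken as it is, this step's barrier at B3LYP-D3(BJ)/def2-SVP misses the one at B3LYP-D3(BJ)/def2-TZVP by 3.2 kcal/mol; the class's median added gives a sum of 11.1 kcal/mol, 0.1 kcal/mol away: within the allowance. This step belongs to the 46 steps counted.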